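`C[C:2]1=[C:4](C#N)[C@H:5]2[C:10](C#N)=[CH:11][C@@H:6]1[CH2:7][CH2:1]2`

Bonds to account for: C6-C7 and C5-C1 break, and no bond forms between atoms that stand apart in the reactant. The reaction as drawn: `C[C:2]1=[C:4](C#N)[C@H:5]2[C:10](C#N)=[CH:11][C@@H:6]1[CH2:7][CH2:1]2>>C[c:2]1[cH:6][cH:11][c:10](C#N)[cH:5][c:4]1C#N.[CH2:1]=[CH2:7]`. As drawn, from left to right, this step is a retro-Diels-Alder loss of an alkene from a bicyclooctadiene to an arene.

Reading the reactant: C5 and C6 are the two bridgeheads, and each carries one hydrogen. Three two-carbon bridges run between them. C4 and C2 make one bridge and are joined by a double bond. C10 and C11 make the second, also joined by a double bond. C1 and C7 make the third, a saturated pair of methylene carbons. C2 carries the methyl group, C4 carries a cyano group, C10 carries the other cyano group, and C11 carries a hydrogen. Each pair of bridges closes a six-membered ring, giving three such rings in the bicycle.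

On the right-hand side, C2, C4, C5, C10, C11 and C6 make up the six-membered ring of the arene. The methyl group on C2 and the cyano group on C4 stand on neighbouring ring atoms, and C5 lies between C4 and C10. The pair C1 and C7 leaves as ethene, and C1-C7 rises to a double bond.

Now the conventions for the numbers. Here the level is B3LYP-D3(BJ)/def2-SVP in the gas phase, energies are told in electronic energy and a barrier is measured from the minimum at the reactant end of the path, save where something else is named. For the bonds, the bond orders are of Wiberg's kind, in the IAO basis and the charges are IAO charges.

How long are C6-C7 and C5-C1 on the way up, and how high is the energy there? 25% of the way along the stretch of the path in which the bonds change, the electronic energy at B3LYP-D3(BJ)/def2-SVP in the gas phase lies 23.8 kcal/mol above the minimum at the reactant end of the path; C6-C7 measures 1.98 Å (bond order 0.69), C5-C1 measures 1.84 Å (0.77).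

Where does the transition state lie? The transition state comes at 47% of the stretch of the path in which the bonds change.

How far have the bond changes come at that saddle point? Judged by how far the bond changes have come at the transition state, 53% on average (under 40% early, over 60% late), the transition state is central; the per cent of the stretch says where it lies on the way, which is another measure.

How high is the saddle point? The calculation gives a 31.5 kcal/mol barrier at B3LYP-D3(BJ)/def2-SVP in the gas phase, in electronic energy, above the minimum at the reactant end of the path. Right beside it stands a 37.5 kcal/mol barrier at ωB97M-V/def2-TZVP//B3LYP-D3(BJ)/def2-SVP in the gas phase, in electronic energy, above the minimum at the reactant end of the path. The path has a single stage.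

And what do C6-C7 and C5-C1 measure where the stretch of bond change closes? 100% of the way along the stretch of the path in which the bonds change, the electronic energy at B3LYP-D3(BJ)/def2-SVP in the gas phase lies 13.0 kcal/mol above the minimum at the reactant end of the path; C6-C7 measures 2.67 Å (bond order 0.05), C5-C1 measures 2.62 Å (0.06). At 100% of that stretch the path is not yet at its end: the energy there lies 12.0 kcal/mol above the minimum at the product end of the path. The step as a whole has a 1.0 kcal/mol reaction energy at B3LYP-D3(BJ)/def2-SVP in the gas phase, in electronic energy, between the minima at the two ends of the path.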